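`O=[c:8]1[o:7][c:2](-c2ccc(-c3cccc(F)c3)cc2)[n:3][s:5]1`

The biaryl group stands on C2: a benzene ring joined to C2 at one carbon and, at the carbon para to that link, to a second benzene ring that carries fluorine meta to the bond between the two rings. C2 is bonded to two ring heteroatoms, O7 and N3. N3 is bonded to S5, and S5 is bonded to C8, the carbonyl carbon, which closes the ring through O7. The heterocycle has five ring members: three heteroatoms, C2 and C8. Sulfur and oxygen flank the carbonyl carbon, and no ring atom carries hydrogen. The whole change is written `O=[c:8]1[o:7][c:2](-c2ccc(-c3cccc(F)c3)cc2)[n:3][s:5]1>>O=[C:8]=[O:7].Fc1cccc(-c2ccc([C:2]#[N+:3][S-:5])cc2)c1`. Reading across the arrow, the product side holds two molecules. One is carbon dioxide, made of C8, O7 and the carbonyl oxygen. The other keeps the biaryl group on C2 and ends in the chain of C2, N3 and S5, drawn with a triple bond between C2 and N3, a formal positive charge on N3 and a formal negative charge on S5. The ring opens at two places: C2-O7 breaks and S5-C8 breaks, while the nitrogen-sulfur bond stays in place. C8 leaves with both of its oxygens, and C2 leaves with its biaryl group and N3. C8-O7 rises to a double bond. No new bond forms between atoms that were apart in the ring, and both cuts belong to the same step, with one saddle point between the ring and the two products. How high is that saddle point? Each number in a solvent rests on single points at the gas-phase geometries, in electronic energy at B3LYP-D3(BJ)/def2-SVP, and is set against the gas phase; the barrier is counted from the minimum at the reactant end of the path; up to 0.5 kcal/mol counts as about the same. For this fragmentation, the calculation finds a barrier of 33.8 kcal/mol in the gas phase. With the conductor-like model, acetonitrile lowers the barrier by 1.3 kcal/mol; toluene lowers it by 0.6 kcal/mol. With SMD, acetonitrile lowers the barrier by 1.6 kcal/mol; toluene lowers it by 1.0 kcal/mol. For each solvent the two continuum models, the conductor-like one and SMD, give barriers within 0.5 kcal/mol of each other. By charge is meant the IAO charge. The labelled atoms are the five ring atoms C2, N3, S5, O7 and C8 as drawn; at them C2-O7 and S5-C8 break, and C2-N3 and C8-O7 gain bond order. Signs aside, the labelled atoms bear 0.20 e less charge at the transition state than at the reactant end of the path. In every 100 steps computed alike whose labelled atoms bear over 0.10 e less charge, signs aside, at the transition state, acetonitrile in the conductor-like model lowers the barrier in 31, raises it in 34 and leaves it about the same in 35: this step belongs to the 31 with the lower barrier; in SMD acetonitrile lowers this step's barrier. B3LYP-D3(BJ)/def2-SVP puts this step's gas-phase barrier too low: on the same geometries ωB97M-V/def2-TZVP gives 41.5 kcal/mol.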